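A forecaster working blind had the structures and the list of changing bonds before it, and no number from any calculation. The reaction as drawn is `Nc1c(cc(c(OC)c1)C(NC[C@@H]1[N:8]2[C@@H](CCCC2)CC1)=O)Cl.[Cl:5][CH2:9]C(=O)NC>>CNC(=O)[CH2:9][N@+:8]12CCCC[C@H]1CC[C@@H]2CNC(=O)c1cc(Cl)c(N)cc1OC.[Cl-:5]`. The substrate carries a fused pair of rings, one five-membered and one six-membered, and a benzamide side chain with methoxy, amino and chloro groups on its ring. N8 is the nitrogen shared by the two rings and is bonded to three carbons. In the chloroacetamide, C9 stands between the amide carbonyl and Cl5. N8-C9 forms and C9-Cl5 breaks. In the products N8 bears four carbons and a positive charge, and Cl5 stands alone as chloride. The drawing shows a halide displacement at carbon by a tertiary amine.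

The forecaster pictured a backside attack of N8 at C9 with loss of chloride. It reasoned that two neutral molecules would give a cation and an anion here. It reasoned that nothing around them would stabilise that separation of charge, so the barrier should be raised. The forecaster expected the carbon-chlorine bond to be well stretched and the new nitrogen-carbon bond to be fairly short at the transition state. Other features were expected to lower the barrier. The forecaster thought that the carbonyl next to C9 would help the carbon at the transition state. It reasoned that a trialkylamine would hold positive charge well. It judged that amide hydrogens reaching the departing chloride would matter most, since such contacts should offset much of the cost of separating charge. Against this, the forecaster expected the ring carbons beside N8 to raise the barrier somewhat. It expected them to keep N8-C9 slightly long, and the carbonyl and the contacts to chloride should moderate the extension of C9-Cl5.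

OrbMol v2 (a neural network potential) produced the coordinates and energies. Gas-phase free energy (298 K, 1 atm, Grimme's treatment of low modes) is meant, counted from the complex of the two partners, unless said otherwise. The calculation gives this step a barrier of 32.6 kcal/mol; the blind guess of 24.0 kcal/mol for the barrier turned out 8.6 kcal/mol too low. One starting conformer stands behind the barrier.

Bond orders (Wiberg) and charges are those of GFN2-xTB. The two changing bonds carry a bond order of 0.36 for N8-C9 at the saddle point and a bond order of 0.50 for C9-Cl5. On the side of charge, the substrate has given up charge at the transition state, and the chloroacetamide has taken up charge at the saddle point.

Next come the distances. The breaking bond shows a C9-Cl5 separation of 1.79 Å at the reactant end of the path and a C9-Cl5 distance of 2.32 Å in the transition structure. The forecast of 2.36 Å for C9-Cl5 proved 0.04 Å too long. The forming bond shows N8-C9 of length 1.50 Å at the product end and an N8-C9 distance of 2.06 Å in the transition state. The guess of 2.03 Å for N8-C9 was 0.03 Å too short. The potential approximates ωB97M-V/def2-TZVPD.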